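In `COC(=O)Oc1ccc([N:5]2[CH2:2][C:8]2(C#N)C#N)cc1>>COC(=O)Oc1ccc([N+:5](=[CH2:2])[C-:8](C#N)C#N)cc1`, C8-C2 is the bond that has to break, and the drawing marks no bond that forms. The reactant carries a three-membered ring of one nitrogen and two carbons. C8 holds two cyano groups, C2 is a methylene carbon, and N5 bears a benzene ring with a carbonate group at its para position. With C8-C2 broken, N5-C2 rises to a double bond, and the drawing puts a positive charge on N5 and a negative charge on C8. N5 keeps both carbons, so an open chain of three atoms replaces the ring. The step drawn here, read from left to right, is a ring opening of an aziridine to an azomethine ylide.

How high is the climb to the saddle point of this opening? How does that number move with the kind of energy, with the method applied to the same geometries, and with a continuum around the molecule? To fix the terms, the level is ωB97M-V/def2-TZVP//B3LYP-D3(BJ)/def2-SVP in the gas phase and the energies are given in electronic energy, unless something else is named; a barrier is counted from the reactant at its lowest located minimum. The ring opening meets a 32.5 kcal/mol barrier in electronic energy above the reactant at its lowest located minimum at ωB97M-V/def2-TZVP//B3LYP-D3(BJ)/def2-SVP in the gas phase. With the zero-point energy included, the step has a 31.0 kcal/mol barrier in electronic energy with zero-point energy above the reactant at its lowest located minimum at ωB97M-V/def2-TZVP//B3LYP-D3(BJ)/def2-SVP in the gas phase. The enthalpy of activation is the enthalpy of the saddle point minus that of the reactant at its minimum, with zero-point and thermal terms in both. On that scale the step has a 31.1 kcal/mol barrier in enthalpy above the reactant at its lowest located minimum at ωB97M-V/def2-TZVP//B3LYP-D3(BJ)/def2-SVP in the gas phase. Free energy comes next, and the calculation places a 30.8 kcal/mol barrier in free energy (harmonic, 1 atm) above the reactant at its lowest located minimum at ωB97M-V/def2-TZVP//B3LYP-D3(BJ)/def2-SVP in the gas phase on the saddle point. A change of standard state leaves a 30.8 kcal/mol barrier in free energy (harmonic, 1 M) above the reactant at its lowest located minimum at ωB97M-V/def2-TZVP//B3LYP-D3(BJ)/def2-SVP in the gas phase. A separate treatment of the low modes gives a 30.9 kcal/mol barrier in free energy (low modes after Grimme, 1 atm) above the reactant at its lowest located minimum at ωB97M-V/def2-TZVP//B3LYP-D3(BJ)/def2-SVP in the gas phase. With the standard state changed once again, the step has a 30.9 kcal/mol barrier in free energy (low modes after Grimme, 1 M) above the reactant at its lowest located minimum at ωB97M-V/def2-TZVP//B3LYP-D3(BJ)/def2-SVP in the gas phase.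

What happens when the structures stay and the electronic method changes? On the geometries optimised at B3LYP-D3(BJ)/def2-SVP, the saddle point's and those of the minima on both sides, the barrier in electronic energy above the reactant at its lowest located minimum in the gas phase comes to 24.4 kcal/mol at B3LYP-D3(BJ)/def2-SVP, 25.5 kcal/mol at B3LYP/6-31G(d), 33.2 kcal/mol at M06-2X/6-31G(d), 30.1 kcal/mol at ωB97X-D/def2-SVP and 32.5 kcal/mol at ωB97M-V/def2-TZVP. Each of these can also be set against the level of the geometry itself. Going from B3LYP-D3(BJ)/def2-SVP to B3LYP/6-31G(d)//B3LYP-D3(BJ)/def2-SVP, in electronic energy in the gas phase, raises the barrier, counted from the reactant at its lowest located minimum, by 1.1 kcal/mol. Going from B3LYP-D3(BJ)/def2-SVP to ωB97X-D/def2-SVP//B3LYP-D3(BJ)/def2-SVP, in electronic energy in the gas phase, raises the barrier, counted from the reactant at its lowest located minimum, by 5.7 kcal/mol. For the third comparison, going from B3LYP-D3(BJ)/def2-SVP to M06-2X/6-31G(d)//B3LYP-D3(BJ)/def2-SVP, in electronic energy in the gas phase, raises the barrier, counted from the reactant at its lowest located minimum, by 8.8 kcal/mol.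

A continuum around the molecule comes last. For the first solvent, going from the gas phase to a conductor-like polarizable continuum model of acetonitrile at B3LYP-D3(BJ)/def2-SVP, in electronic energy, lowers the barrier, counted from the reactant at its lowest located minimum, by 2.0 kcal/mol, and going from the gas phase to the SMD (solvation model based on density) continuum model of acetonitrile at B3LYP-D3(BJ)/def2-SVP, in electronic energy, lowers the barrier, counted from the reactant at its lowest located minimum, by 1.9 kcal/mol. For the second solvent, going from the gas phase to a conductor-like polarizable continuum model of toluene at B3LYP-D3(BJ)/def2-SVP, in electronic energy, moves the barrier, counted from the reactant at its lowest located minimum, by 0.9 kcal/mol, which counts as about the same, and going from the gas phase to the SMD (solvation model based on density) continuum model of toluene at B3LYP-D3(BJ)/def2-SVP, in electronic energy, lowers the barrier, counted from the reactant at its lowest located minimum, by 1.3 kcal/mol.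

Where does the step lead? The opening has a -1.8 kcal/mol reaction energy in electronic energy between the minima at the two ends of the path at B3LYP-D3(BJ)/def2-SVP in the gas phase. It has a 6.6 kcal/mol reaction energy in electronic energy between the minima at the two ends of the path at ωB97M-V/def2-TZVP//B3LYP-D3(BJ)/def2-SVP in the gas phase.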